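Nothing is taken on trust here; each claim waits for its number.

Start at the reactant end, with every bond still as drawn. One partner is `[CH:6]#[N+:4][CH2-:5]`, a chain of three heavy atoms: C6, then N4 with a formal positive charge, then C5 with a formal negative charge. The other is `CO/[CH:7]=[CH:2]/[N+](=O)[O-]`, an alkene in which C7 bears the methoxy group and C2 bears the nitro group. The product is `CO[C@@H:7]1[CH:6]=[N:4][CH2:5][C@H:2]1[N+](=O)[O-]`. Its ring has five members, and reading round it gives C7, C6, N4, C5 and C2. Two bonds are absent at the start and present at the end. C6-C7 forms, and C5-C2 forms. C7-C2 drops to a single bond, and C6-N4 drops from a triple to a double bond.

What has to be known? How high is the climb? Where on the path does the top lie? Do the two new bonds close together or one after the other? The drawings answer none of this.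

Two conventions come ahead of any number. For the energies, barriers are counted from the complex of the two partners; unless something else is named they are given in electronic energy, in the gas phase, at B3LYP-D3(BJ)/def2-SVP. For the bonds, by bond order is meant the Wiberg bond order in the IAO basis.

Now the walk. The place to look is the pair of gaps between the partners, from C6 to C7 and from C5 to C2, on the way up the hill. In the calculation, at 26% of the stretch of the path in which the bonds change the electronic energy at B3LYP-D3(BJ)/def2-SVP in the gas phase is 7.9 kcal/mol above the complex of the two partners, with C6-C7 at 2.23 Å (bond order 0.28), C5-C2 at 2.75 Å (0.12).

Is this point close to the top? On the location of the saddle point, the transition state comes at 31% of the stretch of the path in which the bonds change.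

How high is that top? The computed path has a barrier in electronic energy above the complex of the two partners at B3LYP-D3(BJ)/def2-SVP in the gas phase that comes to 8.2 kcal/mol. One functional alone is thin evidence for a sceptic, and a second treatment on the same geometries gives a barrier in electronic energy above the complex of the two partners at ωB97M-V/def2-TZVP//B3LYP-D3(BJ)/def2-SVP in the gas phase that comes to 9.2 kcal/mol.

Beyond the top, the same two gaps are the thing to watch, and with them the energy. Further toward the product, at 75% of the stretch of the path in which the bonds change the electronic energy at B3LYP-D3(BJ)/def2-SVP in the gas phase is 19.5 kcal/mol below the complex of the two partners, with C6-C7 at 1.59 Å (bond order 0.91), C5-C2 at 2.17 Å (0.64).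

The reader can set the two points side by side, distance by distance and bond order by bond order. One question is left, that of the sequence, and it calls for a criterion applied to the whole path, where single snapshots do not suffice. A usable criterion is the place at which each bond reaches the midpoint of its own change. By that mark, C6-C7 is half changed at 40% of the stretch of the path in which the bonds change, while C5-C2 is half changed at 61% of that stretch.

As for the sequence itself, along the path C6-C7 changes before C5-C2.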